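Five atoms make up the ring in which the bonds change, and the reaction as drawn carries their labels: `COC(=O)[N:5]=[N+:3]=[N-:8].COC[C:7](C)=[CH2:1]>>COC[C@@:7]1(C)[N:5](C(=O)OC)[N:3]=[N:8][CH2:1]1`. Three of the five are the nitrogens of the azide, in the chain N5, N3, N8. N3 stands between the other two and bears the formal positive charge, and N8 bears the formal negative one. N5 also carries the ester group, a carbonyl carbon with a methoxy group on it. The other two atoms are the alkene carbons. C7 carries a methyl group and a methoxymethyl group, and C1 is the methylene end.

In the drawn product N5 is bonded to C7 and N8 to C1, so a ring closes, with the ester group on N5 and both substituents on C7. In that ring N3 sits between N5 and N8, and C1 joins N8 to C7. Two bonds form: N5-C7 and N8-C1. C7-C1 drops to a single bond, and N5-N3 drops to a single bond as well. N3-N8 stands as a double bond in the product, which carries no formal charges.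

The step drawn here, read from left to right, is a 1,3-dipolar cycloaddition of an azide to an alkene.

Two kinds of number carry the path from here on, energies and bond orders. What follows is electronic energy at B3LYP-D3(BJ)/def2-SVP in the gas phase, with each barrier counted from the complex of the two partners, wherever nothing else is named. The bond orders are of Wiberg's kind, in the IAO basis and the charges are IAO charges. The atom pairs to watch are N5 with C7 and N8 with C1, the two pairs bonded in the product as drawn. The point at 4% of the stretch of the path in which the bonds change has an electronic energy at B3LYP-D3(BJ)/def2-SVP in the gas phase of 12.9 kcal/mol above the complex of the two partners, with 2.53 Å for N5-C7 (bond order 0.05), 2.55 Å for N8-C1 (0.07).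

The path runs in one stage. How high is the barrier for this step? The calculation gives a 20.3 kcal/mol barrier at B3LYP-D3(BJ)/def2-SVP in the gas phase, in electronic energy, above the complex of the two partners. Beside it stands a 24.6 kcal/mol barrier at ωB97M-V/def2-TZVP//B3LYP-D3(BJ)/def2-SVP in the gas phase, in electronic energy, above the complex of the two partners.

Where does the transition state lie? 40% of the stretch of the path in which the bonds change lies before the transition state.

How far have the two forming bonds come there? Early or late is judged here by the bond orders: on average the two forming bonds have come 33% of their way at the transition state (early under 40%, late over 60%), which makes it early; the place on the way, in per cent of the stretch, is a second measure.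

N5-C7 and N8-C1 are the labels to read again at the next point on the path. The point at 49% of the stretch of the path in which the bonds change has an electronic energy at B3LYP-D3(BJ)/def2-SVP in the gas phase of 19.4 kcal/mol above the complex of the two partners, with 2.15 Å for N5-C7 (bond order 0.35), 1.98 Å for N8-C1 (0.52). The point at 49% of that stretch is not the path's end: its energy stands 41.7 kcal/mol above the minimum at the product end of the path. The calculation puts the step at a -22.3 kcal/mol reaction energy at B3LYP-D3(BJ)/def2-SVP in the gas phase, in electronic energy, between the minima at the two ends of the path.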